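What bonds change in the step `CC1([C@H]2[C@@]([C@@H](CC[C@](O[C@H]3[C@H](O)[C@@H](O)[C@H]([C@@H](C)O3)O)(C)[CH:8]=[CH2:2])C(C)=CC2)(CCC1)C)C.C1C([C:5]#[N+:7][O-:9])CCCC1>>[C@@H]1([C@@H](O[C@H](C)[C@@H]([C@@H]1O)O)O[C@]([C@H:8]1[O:9][N:7]=[C:5]([CH2:2]1)C1CCCCC1)(C)CC[C@H]1C(=CC[C@H]2C(CCC[C@@]21C)(C)C)C)O`, and how high is its barrier?

Two bonds have to form: C2-C5 and C8-O9. The drawn structures show no bond that breaks outright. C2-C8 becomes single, and C5-N7, a triple bond on the left, is a double bond on the right. Read left to right, the step is a cycloaddition of a nitrile oxide to a terminal alkene.

C2 and C8 are the two alkene carbons of the substrate. C2 is the terminal methylene end, and C8 carries one hydrogen and is joined to a quaternary carbon. That quaternary carbon bears a methyl group, a two-carbon chain to the fused ring system, and the oxygen that links it to a six-membered ring with three hydroxyl groups. The second alkene, inside the fused ring system, is drawn unchanged in the product. In the cyclohexyl nitrile oxide, C5 carries the cyclohexyl group and is bonded to N7, which bears O9. The product holds a new five-membered ring with its nitrogen and oxygen adjacent. A neural network potential named OrbMol v2 gave energies and geometries. The potential imitates ωB97M-V/def2-TZVPD. Energies and geometries both include a correction from a small network trained on like steps at the potential's target DFT level.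

How long are the two new bonds at the saddle point? The computed structure has C2-C5 at 2.18 Å and C8-O9 at 2.29 Å in the transition structure. For comparison, the computation gives a C2-C5 length of 1.51 Å at the product end of the path and C8-O9 measuring 1.45 Å in the path's last minimum.

Which of the two new bonds has come further? On bonding, GFN2-xTB supplied both the charges and the Wiberg bond orders. The saddle point carries a bond order of 0.27 for C2-C5 at the saddle and a bond order of 0.19 for C8-O9.

And the bonds of the alkene and the nitrile oxide? Here the calculation shows a bond order of 1.69 for C2-C8, a bond order of 2.10 for C5-N7 and a bond order of 1.35 for N7-O9.

Which partner gives electrons? The substrate has given up electron density at the transition state, and the cyclohexyl nitrile oxide has taken up electron density at the transition state.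

Throughout, barriers count from the partners' complex, in gas-phase electronic energy.

How high is the barrier? The step costs an 18.0 kcal/mol barrier. The barrier starts from a single arrangement and conformer of the partners, and a lower one is not ruled out.

Where does the step finish? The computation yields an energy change of -44.4 kcal/mol from one end of the path to the other. The drawing leaves out a hydrogen bond from a hydroxyl hydrogen to O9, present at all three points.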